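How high is the barrier of the step `O[CH:3]=[O:1].C#[C:7][C:6](C)=O>>C#[C:7][CH:3](O)[O:1][C:6](C)=O`, and how do its changing bonds stand at the top of the path?

The forecaster could see the structures and the bonds that change; it could see no number of the calculation. Partner A is `C#[C:7][C:6](C)=O`, which bears C6 and C7, and partner B is `[O:1]=[CH:3]O`, which bears O1 and C3. In partner A, C6 carries the methyl group and a carbonyl oxygen, and C7 is the inner carbon of the terminal triple bond. In partner B, C3 carries the hydroxyl group and is doubly bonded to O1. Two bonds form, C3-C7 and C6-O1; C6-C7 breaks and C3-O1 drops to a single bond. The reacting atoms C3, O1, C6 and C7 form a ring of four atoms at the transition state.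

The forecaster pictured C7 being handed over from C6 to C3 with O1 closing onto C6. It reasoned that this tight cyclic rearrangement would be costly, because C7 would have to be bonded in part to C3 and C6 at once and the carbonyl pi systems of both partners would be disrupted. It expected a barrier above those of typical polar additions. The breaking C6-C7 bond should be clearly stretched at the saddle point. The forecaster expected C3-C7 to be somewhat longer than C6-C7, because C7 would still lean toward C6 and O1 would only be beginning to bond to C6. It expected the distances on both sides to be similar, and it concluded that the transition state would stand near the middle of the path.

Now to the calculation. What follows is electronic energy at ωB97M-V/def2-TZVP on geometries from B3LYP-D3(BJ)/def2-SVP in the gas phase wherever nothing else is named, with each barrier counted from the separated molecules. For the frontier orbitals of the pair, the gap from the HOMO of partner A to the LUMO of partner B at B3LYP-D3(BJ)/def2-SVP, 7.3 eV, is larger than the gap from the HOMO of partner B to the LUMO of partner A at B3LYP-D3(BJ)/def2-SVP, 6.2 eV. Deforming the partners costs energy on both sides, and the electronic distortion energy of partner B at B3LYP-D3(BJ)/def2-SVP in the gas phase, 18.9 kcal/mol, is smaller than that of partner A, 38.8 kcal/mol. The 38.8 kcal/mol of electronic energy to distort partner A, the 18.9 kcal/mol of electronic energy to distort partner B and the electronic interaction energy of -4.0 kcal/mol between them add up to the barrier of 53.7 kcal/mol in electronic energy above the separated molecules at B3LYP-D3(BJ)/def2-SVP in the gas phase. The final figure for the climb is a barrier of 57.1 kcal/mol in electronic energy above the separated molecules at ωB97M-V/def2-TZVP//B3LYP-D3(BJ)/def2-SVP in the gas phase. The blind forecast of 44.0 kcal/mol for the barrier in electronic energy above the separated molecules at ωB97M-V/def2-TZVP//B3LYP-D3(BJ)/def2-SVP in the gas phase came out 13.1 kcal/mol too low.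

The next question is the new carbon-carbon bond. The optimised path has C3-C7 measuring 1.47 Å at the product end of the path and C3-C7 measuring 1.86 Å at the transition state. The forecast of 2.15 Å for C3-C7 came out 0.29 Å too long. The bond that breaks runs from C6-C7 measuring 1.46 Å at the reactant end of the path to C6-C7 measuring 1.84 Å at the transition state. The forecast of 1.95 Å for C6-C7 came out 0.11 Å too long, which counts as a hit. The carbon-oxygen bond that closes the exchange has C6-O1 measuring 1.76 Å and C6-O1 measuring 1.36 Å at the product end of the path.

Charges and bond orders remain to be read. The charges are IAO charges and the bond orders are of Wiberg's kind, in the IAO basis, at B3LYP-D3(BJ)/def2-SVP. The path starts with C7 with a charge of -0.06 e at the reactant end of the path and reaches C7 with a charge of -0.18 e at the transition state. Between the molecules, partner A has given up 0.03 e of charge at the transition state, and partner B has taken up 0.03 e of charge at the transition state. The three bonds of the exchange show a C3-C7 bond order of 0.49 at the transition state, a C6-O1 bond order of 0.45 and a C6-C7 bond order of 0.49. The carbonyl link of formic acid stands at a C3-O1 bond order of 1.23. Along the path the bonds change in one stage. How far has each bond come? C3-C7 has made 48% of its change in bond order at the transition state, and C6-O1 has made 43% of its change in bond order. C6-C7 has made 53% of its change in bond order. On average the three forming and breaking bonds stand at 48% of their change in bond order, with a synchronicity of 0.95 at the transition state. The blind forecast that the transition state would be central holds: this is a central transition state.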